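`Br[C:1]#[N+:4][O-:5].COC[C:2](C(F)F)=[O:9]`

Study notes, step with the brominated nitrile oxide, written down for later. Reading the drawing comes first. C1 carries the bromine and is triple-bonded to N4. N4 carries the formal plus charge, and O5, bonded to N4, carries the formal minus charge. On the other molecule, C2 is the carbonyl carbon, double-bonded to O9, and it bears a difluoromethyl group and a methoxymethyl group. The reaction as drawn:

`Br[C:1]#[N+:4][O-:5].COC[C:2](C(F)F)=[O:9]>>COC[C@@:2]1(C(F)F)[O:5][N:4]=[C:1](Br)[O:9]1`

The step drawn here, read from left to right, is a 1,3-dipolar cycloaddition of a nitrile oxide to a carbonyl group.

Two bonds form, C1-O9 and O5-C2. O9-C2 drops to a single bond. C1-N4 is drawn triple on the left and double on the right. The product holds a five-membered ring, running C2, O5, N4, C1, O9 and back to C2. The bromine is still on C1, both groups are still on C2, and the drawing of the product carries no formal charges. So the carbonyl carbon ends up with four single bonds, two of them to ring oxygens.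

Conventions to keep in mind for everything below: energies are given in electronic energy at B3LYP-D3(BJ)/def2-SVP in the gas phase, unless something else is named, and a barrier is counted from the complex of the two partners. For the bonds, the bond orders are of Wiberg's kind, in the IAO basis and the charges are IAO charges.

Along the path the bonds change in one stage.

How far apart are C1 and O9, and O5 and C2, at a point on the climb? In the calculation, 27% into the stretch of the path in which the bonds change, the electronic energy at B3LYP-D3(BJ)/def2-SVP in the gas phase stands at 10.9 kcal/mol above the complex of the two partners; C1-O9 is 2.18 Å long (bond order 0.14), O5-C2 is 2.18 Å long (0.20).

Where does the transition state lie? The transition state comes at 40% of the stretch of the path in which the bonds change.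

How high is that saddle point? The calculation gives a barrier in electronic energy above the complex of the two partners at B3LYP-D3(BJ)/def2-SVP in the gas phase that comes to 12.2 kcal/mol. Right beside it stands a barrier in electronic energy above the complex of the two partners at ωB97M-V/def2-TZVP//B3LYP-D3(BJ)/def2-SVP in the gas phase that comes to 12.9 kcal/mol.

How far have the bond changes come at the transition state, taken over the whole set of them? Judged by how far the bond changes have come at the transition state, 28% on average (under 40% early, over 60% late), the transition state is early; the per cent of the stretch says where it lies on the way, which is another measure.

And how do C1-O9 and O5-C2 stand on the product side of the transition state? On the computed path, 74% into the stretch of the path in which the bonds change, the electronic energy at B3LYP-D3(BJ)/def2-SVP in the gas phase stands at 3.1 kcal/mol below the complex of the two partners; C1-O9 is 1.65 Å long (bond order 0.74), O5-C2 is 1.77 Å long (0.67). Note that the point at 74% of that stretch is not the path's end: its energy stands 30.0 kcal/mol above the minimum at the product end of the path. The step carries a -33.1 kcal/mol reaction energy in electronic energy between the minima at the two ends of the path at B3LYP-D3(BJ)/def2-SVP in the gas phase. This step's reaction energy is better taken from ωB97M-V/def2-TZVP, which on the same geometries gives -42.3 kcal/mol.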